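Look at the step as drawn: `c1cc(cnc1)C(=O)CC(=O)c1cc(Cl)c(O[C@H]2[C@@H]([C@@H](O)[C@H](O)[C@@H](CO)O2)O)[c:2]c1OC[CH:3]=[CH2:1]>>[C@@H]1(O[C@@H](Oc2[c:2]3c(c(cc2Cl)C(CC(=O)c2cnccc2)=O)OC[C@H:3]3[CH2:1])[C@H](O)[C@@H](O)[C@@H]1O)CO`. What sits next to C2? C2 is a ring carbon with an unpaired electron and no hydrogen on it. One of its ring neighbours carries the oxygen that links to the sugar, and the other carries the allyl ether oxygen. Off that ether oxygen you meet a methylene group, then C3, which bears one hydrogen and is double-bonded to the terminal methylene carbon C1. Further round the benzene ring you find a chlorine and, on the carbon beside the one with the ether oxygen, a chain with two carbonyl groups that runs to a pyridine ring.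

What has to change? One new bond forms: C3-C2 closes. C1-C3 drops to a single bond, and C1 carries the unpaired electron in the product. As drawn, no bond breaks. The step is a closure of a five-membered ring by an aryl radical on an allyl group.

How far apart are C3 and C2 at the saddle? The optimised structure shows C3-C2 of length 2.35 Å at the transition state, and you can set that beside C3-C2 of length 1.53 Å at the path's product end. Now the other bond in play: across the three structures, you get C1-C3 at 1.32 Å at the reactant end of the path, C1-C3 at 1.34 Å in the transition state and C1-C3 at 1.49 Å at the end of the path.

How high does the barrier lie? For the energies, the measure is gas-phase free energy (low modes treated after Grimme, 298 K, 1 atm), from the reactant-side minimum. Behind both geometries and energies stands a neural network potential named OrbMol v2. The step has a 3.8 kcal/mol barrier. And where does it finish? The computation finds a reaction energy of -32.2 kcal/mol, between the two end minima. A single starting conformer underlies the barrier. The potential was built to copy ωB97M-V in def2-TZVPD.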